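On seeing `CN=[C:2]=[N:8]C.COc1ccccc1[C:6](=[O:3])[OH:9]>>C/N=[C:2](/[NH:8]C)[O:3][C:6](c1ccccc1OC)=[O:9]`, the first thought goes to C2, the carbon between the two nitrogens. As drawn, from left to right, this step is an addition of a carboxylic acid to a carbodiimide over a ring of six, giving the O-acylisourea. Partner A is `CN=[C:2]=[N:8]C`, which bears C2 and N8, and partner B is `COc1ccccc1[C:6](=[O:3])[OH:9]`, which bears O3, C6, H9 and O9. Across the arrow H9 moves from O9 to N8 and the new bond C2-O3 forms. O3-C6 drops to a single bond, N8-C2 drops to a single bond and C6-O9 rises to a double bond. The acid carries a methoxy group on the ring carbon next to the one that bears C6.

The forecaster reasoned that C2 should be strongly electrophilic and N8 fairly basic, so the addition should run downhill overall. It pictured the acid acting as proton donor and as nucleophile at once. It assumed that H9 would have to travel along a well bent path between O9 and N8 and that this would cost energy even in a favourable addition. The forecaster argued that the methoxy group could hold H9 in the free acid and that this hold would have to be released before H9 could reach N8. It expected that release to push the barrier up a little. The forecaster inferred a barrier from these costs. It expected the new bond from O3 to C2 to be stretched past a normal single bond yet clearly engaged. It reasoned that H9 should be only partway across at the saddle point, with O9-H9 lengthened but unbroken. The forecaster concluded that a favourable reaction with both motions partway along should have a central transition state.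

Now the calculation. Take the free molecules: the gap from the HOMO of partner B to the LUMO of partner A at B3LYP-D3(BJ)/def2-SVP, 7.2 eV, is larger than the gap from the HOMO of partner A to the LUMO of partner B at B3LYP-D3(BJ)/def2-SVP, 5.4 eV. Energies are given in enthalpy at B3LYP-D3(BJ)/def2-TZVP//B3LYP-D3(BJ)/def2-SVP in the gas phase, unless something else is named, and a barrier is counted from the separated molecules. The whole step carries a reaction energy in enthalpy between the separate, relaxed molecules of the two sides at B3LYP-D3(BJ)/def2-TZVP//B3LYP-D3(BJ)/def2-SVP in the gas phase that comes to -13.4 kcal/mol. Between the two sides the calculation finds a 4.5 kcal/mol barrier in enthalpy above the separated molecules at B3LYP-D3(BJ)/def2-TZVP//B3LYP-D3(BJ)/def2-SVP in the gas phase. The blind forecast of 22.0 kcal/mol for the barrier in enthalpy above the separated molecules at B3LYP-D3(BJ)/def2-TZVP//B3LYP-D3(BJ)/def2-SVP in the gas phase was 17.5 kcal/mol too high. Getting the two molecules into shape has its price: the electronic distortion energy of partner A at B3LYP-D3(BJ)/def2-SVP in the gas phase, 14.0 kcal/mol, is smaller than that of partner B, 38.2 kcal/mol. Against that stands an electronic interaction energy of -51.4 kcal/mol between the two distorted partners at the transition state at B3LYP-D3(BJ)/def2-SVP in the gas phase.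

On to the bonds at the saddle point. The finished carbon-oxygen link has C2-O3 at 1.41 Å at the product end of the path, and the optimised structure has C2-O3 at 2.09 Å at the transition state. The forecast of 1.85 Å for C2-O3 was 0.24 Å too short. Over at the acid, the path starts from O9-H9 at 1.00 Å at the reactant end of the path and reaches O9-H9 at 1.32 Å at the transition state. The forecast of 1.15 Å for O9-H9 was 0.17 Å too short. The receiving nitrogen shows N8-H9 at 1.18 Å, and the path ends on N8-H9 at 1.02 Å at the product end of the path.

The motion over the top has a single imaginary frequency of 613i cm-1. O9-H9 makes up 56% of the stretching of the three forming and breaking bonds in the imaginary mode, and N8-H9 makes up 38% of the stretching of the three forming and breaking bonds in the imaginary mode. C2-O3 makes up 6% of the stretching of the three forming and breaking bonds in the imaginary mode.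

What remains is the state of the bonds themselves. The bond orders are of Wiberg's kind, in the IAO basis and the charges are IAO charges, at B3LYP-D3(BJ)/def2-SVP. The saddle point carries an N8-H9 bond order of 0.53 at the transition state, an O9-H9 bond order of 0.33 and a C2-O3 bond order of 0.23. Beside them stand a C6-O9 bond order of 1.38, an O3-C6 bond order of 1.47 and an N8-C2 bond order of 1.51. Electrons move between the molecules as well: partner A has given up 0.21 e of charge at the transition state, and partner B has taken up 0.21 e of charge at the transition state. Counted against the two ends of the path, N8-H9 has made 57% of its change in bond order at the transition state, and O9-H9 has made 57% of its change in bond order. C2-O3 has made 25% of its change in bond order. On average the three forming and breaking bonds stand at 46% of their change in bond order. The blind forecast that the transition state would be central holds: the transition state is central.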